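`CCC[C:7](=O)[O:5]/[CH:9]=[CH:3]\[CH:6]=[N:2]\C>>CCC[C:7](=O)[N:2](C)/[CH:6]=[CH:3]\[CH:9]=[O:5]`

`C[Si](C)(C)C[C:7](=O)[O:5]/[CH:9]=[CH:3]\[CH:6]=[N:2]\C>>C[Si](C)(C)C[C:7](=O)[N:2](C)/[CH:6]=[CH:3]\[CH:9]=[O:5]`

Taken from left to right as drawn, the one reaction is a 1,5-shift of an acyl group from oxygen to nitrogen and so is the other.

The same five-atom chain stands in both reactions: O5, C9, C3, C6 and N2, with a methyl group on N2. On the left-hand side of the propyl member and of the (trimethylsilyl)methyl member stands an enol ester that ends in an imine: C7, the carbonyl carbon of the acyl group, is bonded to O5, C9 is double-bonded to C3, and C6 is double-bonded to N2. On the right-hand side of each stands an amide: N2 carries C7, and the chain ends in an aldehyde at C9 and O5. In both reactions, N2-C7 forms and O5-C7 breaks. Within the chain, C6-C3 rises to a double bond, C9-O5 rises to a double bond, N2-C6 drops to a single bond and C3-C9 drops to a single bond. The one group changed is the group on C7: in the propyl member it is an unbranched chain of three carbons, and in the (trimethylsilyl)methyl member it is a methylene carbon bearing a silicon atom with three methyl groups. On both sides of each reaction this group sits directly on C7, and the silicon atom lies two bonds from C7.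

What is compared throughout is the electronic reaction energy at B3LYP-D3(BJ)/def2-SVP; in the solvent model no structure is relaxed again: reactants and products stand as optimised in the gas phase; which member has the lower, that is the more negative, reaction energy is said only for differences above 1.0 kcal/mol; right-hand side less left-hand side, taken between the reactant and the product, each at its lowest located minimum: that is either member's reaction energy.

The propyl member has a reaction energy of -7.7 kcal/mol in the gas phase, the (trimethylsilyl)methyl member one of -6.1 kcal/mol; the propyl member's reaction energy is the lower of the two, by 1.6 kcal/mol.

In a conductor-like polarizable continuum model of acetonitrile the reaction energy of the propyl member is -9.5 kcal/mol and that of the (trimethylsilyl)methyl member -9.7 kcal/mol; the two differ by 0.2 kcal/mol: too close to call.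

Run the (trimethylsilyl)methyl member's reaction forwards and the propyl member's backwards, on paper: the energy of that exchange is the (trimethylsilyl)methyl member's reaction energy less the propyl member's.

The propyl member's reaction energy shifts by -1.8 kcal/mol between the gas phase and the conductor-like model of acetonitrile; the (trimethylsilyl)methyl member's shifts by -3.6 kcal/mol; the difference between the two changes by 1.8 kcal/mol, from +1.6 kcal/mol to -0.2 kcal/mol.

From 147 reactions of this class 168 pairs were formed and counted: a pair's difference changes by a median of 1.1 kcal/mol, against 2.0 kcal/mol for a reaction energy alone, both as sizes; in eight pairs out of ten the change is 2.2 kcal/mol or less; a lower member is named in the gas phase in 107 pairs; in the conductor-like model of acetonitrile that member stays lower in 82, gives way in 2, and the call is too close in 23; this pair is part of that count.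

Looking ahead to the next pair of this class, take the difference as it stands in the gas phase and use that value in the conductor-like model of acetonitrile: eight pairs out of ten stay within 2.2 kcal/mol; of the 107 ranked pairs the ranking survives in 82; for a single reaction energy the median shift is 2.0 kcal/mol, above the difference's 1.1 kcal/mol yet under two times that; the counts compare one setting with the other and give no verdict on the continuum model.

In this pair the difference changes by 1.8 kcal/mol, within the rule's 2.2 kcal/mol; the propyl member lies lower in the gas phase, while in the conductor-like model of acetonitrile no lower member can be named.

How often such an estimate holds was counted on some computed cases of the class; for further cases it may hold less often.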